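The forecaster's first thought on seeing `CC[C:8]#[N+:4][N-:2]c1ccccc1.CO[C:1]#[CH:3]>>CC[c:8]1[n:4][n:2](-c2ccccc2)[c:1](OC)[cH:3]1` was that the substituents would decide how the two ends meet.

The step drawn here, read from left to right, is a 1,3-dipolar cycloaddition of a nitrile imine to an alkyne.

Partner A is `CC[C:8]#[N+:4][N-:2]c1ccccc1`, which bears N2, N4 and C8, and partner B is `[CH:3]#[C:1]OC`, which bears C1 and C3.

I read the drawing before anything else. In partner A, C8 carries an ethyl group and a triple bond to N4. N4 bears a formal plus charge. N4 is joined to N2, which bears a formal minus charge and a phenyl ring. In partner B, C1 carries a methoxy group, C3 carries a hydrogen, and a triple bond joins them. C8-C3 forms and N2-C1 forms. That makes two new bonds. The product holds a five-membered ring. I count its members: two nitrogens and three carbons. The ethyl, methoxy and phenyl groups all stay attached. I fix that picture and go on.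

Now the forecaster's chain of thought, one link at a time. The forecaster reasoned that the methoxy group on C1 would push electron density onto C3. That should make C3 the nucleophilic end of partner B. The forecaster judged C8 to be the electrophilic end of partner A, since N2 carried the formal negative charge. Delocalisation into the phenyl ring should stabilise N2 further. The forecaster concluded that the main orbital interaction would join C3 to C8. That bond should be the tighter contact at the transition state. N2-C1 should stay long, since it would join what the forecaster mistook for the two electron-rich ends, though the electron-rich end of partner B is C3, not C1. The forecaster guessed a length for each contact from that picture.

Next came the energy. The forecaster thought partner A reactive and partner B activated. The forecaster guessed a barrier above the complex of the partners from those two judgements. The forecaster expected the closing of the product ring to make the step strongly exothermic. The forecaster argued that such a step should have a transition state that looks like the reactants. The forecaster concluded that the transition state would be early.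

Now the calculation, one item at a time. The path has a single stage. Its saddle point has a single imaginary frequency of 311i cm-1.

Lengths come first. The optimised structure has C8-C3 at 2.41 Å at the transition state. The forecast of 2.15 Å for C8-C3 was 0.26 Å too short. Next I read N2-C1 at 2.42 Å. The forecast of 2.55 Å for N2-C1 was 0.13 Å too long, which counts as a hit. For scale, I set beside them C8-C3 at 1.43 Å at the product end of the path and N2-C1 at 1.37 Å.

I want a second measure of progress, one that does not depend on lengths.

Bond orders are Wiberg bond orders in the IAO basis and charges are IAO charges, at B3LYP-D3(BJ)/def2-SVP. The two forming bonds show C8-C3 with a bond order of 0.19 at the transition state and N2-C1 with a bond order of 0.15. The triple bonds of the partners stand at C8-N4 with a bond order of 2.14 and C3-C1 with a bond order of 2.55. Progress is the next thing I write down: C8-C3 has covered 14% of the way to its product bond order, and N2-C1 has covered 13% of the way to its product bond order. I also note a synchronicity of 0.93 at the transition state. At the transition state, C8-C3 and N2-C1 are about equally far along. The blind forecast that the transition state would be early holds: the transition state is early.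

Now the motion at the saddle point. Of the stretching of the two forming bonds in the imaginary mode, C8-C3 makes up 65%. Of the stretching of the two forming bonds in the imaginary mode, N2-C1 makes up 35%.

Then the charge between the partners. Partner A has given up 0.05 e of charge at the transition state, and partner B has taken up 0.05 e of charge at the transition state.

Energies are all that remain, and I need their convention in place. Unless something else is named, barriers are counted from the complex of the two partners and given in electronic energy with zero-point energy, in the gas phase, at ωB97M-V/def2-TZVP//B3LYP-D3(BJ)/def2-SVP. Across the whole step, the calculation gives a reaction energy of -105.9 kcal/mol in electronic energy with zero-point energy between the minima at the two ends of the path at ωB97M-V/def2-TZVP//B3LYP-D3(BJ)/def2-SVP in the gas phase.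

What does it cost to bend the partners into shape? The electronic distortion energy of partner A at B3LYP-D3(BJ)/def2-SVP in the gas phase, 8.7 kcal/mol, is larger than that of partner B, 5.5 kcal/mol. Against that cost stands an electronic interaction energy of -10.2 kcal/mol between the two distorted partners at the transition state at B3LYP-D3(BJ)/def2-SVP in the gas phase.

Two barriers are left to read. The first of them is a barrier that comes to 4.1 kcal/mol in electronic energy above the separated molecules at B3LYP-D3(BJ)/def2-SVP in the gas phase. The one I have been working toward is a barrier that comes to 11.8 kcal/mol in electronic energy with zero-point energy above the complex of the two partners at ωB97M-V/def2-TZVP//B3LYP-D3(BJ)/def2-SVP in the gas phase. The blind forecast of 12.0 kcal/mol for the barrier in electronic energy with zero-point energy above the complex of the two partners at ωB97M-V/def2-TZVP//B3LYP-D3(BJ)/def2-SVP in the gas phase was 0.2 kcal/mol too high, which counts as a hit.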